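The bonds to track, by label, in `CC(=O)[C:7]#[N+:5][N-:9]C.N#C[C:8](C#N)=[CH2:2]>>CC(=O)[C:7]1=[N:5][N:9](C)[CH2:2][C:8]1(C#N)C#N`: C7-C8, N9-C2, C7-N5 and C8-C2. The step drawn here, read from left to right, is a 1,3-dipolar cycloaddition of a nitrile imine to an alkene. The nitrile imine `C[N-:9][N+:5]#[C:7]C(C)=O` is an open chain with C7, N5 and N9 in a row. C7 is triply bonded to N5 and carries an acetyl group, whose carbonyl carbon is its one other neighbour. N5 has the formal plus charge and bears nothing beyond its two chain neighbours. N9 has the formal minus charge and bears a methyl group. So the ends of this unit are C7 and N9, and the middle atom N5 takes on no new partner. The alkene `[CH2:2]=[C:8](C#N)C#N` has one carbon-carbon double bond, C8-C2. C2 is a bare methylene end with two hydrogens. C8 holds no hydrogen and carries both cyano groups. Now pair the ends as drawn: C7 meets C8, the carbon with the cyano groups, and N9 meets C2, the methylene end. C7-C8 forms and N9-C2 forms, so two bonds form. C8-C2 drops to a single bond. C7-N5 is drawn triple on the left and double on the right. No atom is lost from either molecule. The product `CC(=O)[C:7]1=[N:5][N:9](C)[CH2:2][C:8]1(C#N)C#N` is a neutral five-membered ring closed through the two new bonds, three ring atoms from the nitrile imine and two from the alkene, with C8 now a quaternary carbon. On geometries from B3LYP-D3(BJ)/def2-SVP throughout: electronic energies in the gas phase, with barriers from the complex of the two partners. From the separated molecules this step's barrier at M06-2X/def2-TZVP reads 1.0 kcal/mol; they first bind to a complex 5.8 kcal/mol below them, and from that complex the barriers here are counted. 6.8 kcal/mol at M06-2X/def2-TZVP, 5.9 kcal/mol at ωB97M-V/def2-TZVP: this step's barrier moves by -0.9 kcal/mol between the two. In its class, 285 steps computed alike, the same change comes to -1.0 kcal/mol in the median and to between -1.4 kcal/mol and -0.5 kcal/mol in eight of ten: this step lies inside that span. What to allow for on a next step of this class computed alike: 0.5 kcal/mol around the barrier at M06-2X/def2-TZVP with the class's median added, as in eight of ten or more of these steps. This step's own sum, 5.8 kcal/mol, misses its barrier at ωB97M-V/def2-TZVP by 0.1 kcal/mol: within the allowance; taken as it is, the barrier at M06-2X/def2-TZVP misses that at ωB97M-V/def2-TZVP by 0.9 kcal/mol; this step is itself among the 285 steps counted.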